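Bonds to settle in `CC(C)(C)/[C:4]([C:2](C)=[O:3])=[C:7](\C)[CH3:8]>>CC(C)(C)/[C:4](=[C:2](\C)[OH:3])[C:7](C)=[CH2:8]`: H8-O3 forms at the carbonyl oxygen, and H8-C8 breaks at the methyl carbon. The step drawn here, read from left to right, is a [1,5] sigmatropic shift of hydrogen from a methyl group, cis to the carbonyl group, to the oxygen of an enone or enal, giving a dienol. The left side is an enone: C2 is the carbonyl carbon, O3 its oxygen, C4 and C7 the two alkene carbons joined by the double bond, and C8 a methyl carbon on C7 bearing H8 and two further hydrogens. The right side is a dienol: O3 is a hydroxyl oxygen on C2, carrying the former H8, and C8 is a methylene end on C7. Both sides are neutral, one molecule each, and they are isomers. Along the chain from O3 to C8, double and single bonds swap places: C2-O3 drops to a single bond, C4-C2 rises to a double bond, C7-C4 drops to a single bond, and C8-C7 rises to a double bond. Off that chain, C2 carries a methyl group, C4 a tert-butyl group, and C7 a second methyl group. Everything here is at B3LYP-D3(BJ)/def2-SVP in the gas phase, the geometries and harmonic frequencies too; in this class one molecule becomes another; for both reaction energies the reactant side's energy is taken off the product side's: a difference between the reactant and the product, each at its lowest located minimum; 298.15 K, every species an ideal gas at 1 atm. The electronic reaction energy of this step, 9.2 kcal/mol, becomes 10.7 kcal/mol in free energy: the correction amounts to +1.5 kcal/mol. +1.2 kcal/mol is the entropy term by itself: with the count of molecules unchanged, translation carries over and rotation nearly so; zero-point energy and thermal enthalpy make up the other +0.3 kcal/mol of the correction. For the 14,077 computed steps of whatever class in which one molecule becomes another, the largest with 26 non-hydrogen atoms, the corrections have their median at 0.0 kcal/mol; -1.7 kcal/mol to +2.8 kcal/mol holds four in five; where no class is known, nothing is added to the electronic reaction energy; keep a margin of 2.8 kcal/mol. Among 153 counted steps of this class the median correction is +1.3 kcal/mol; +0.9 kcal/mol to +1.9 kcal/mol holds four in five; this step's own correction lies inside that range. The reaction energy in free energy of a further step of this class is estimated by its electronic reaction energy plus 1.3 kcal/mol, the margin being 0.6 kcal/mol (how far that range reaches from its median); neither margin says how accurate a reaction energy is at this level: each measures the spread of the correction. Worked on this step, the rule by the count of molecules keeps 9.2 kcal/mol; computed: 10.7 kcal/mol; 1.5 kcal/mol apart, inside the count's margin of 2.8 kcal/mol. With the class's median instead, 9.2 kcal/mol plus 1.3 kcal/mol makes 10.5 kcal/mol, 0.2 kcal/mol away from the computed 10.7 kcal/mol, inside the class's margin of 0.6 kcal/mol; here the class's rule comes nearer.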